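I start with the drawing: `COC[C:6](=[CH2:3])[N-:8][N+:4]#[C:2]C>>COC[C:6]1=[N:8][N:4]=[C:2](C)[CH2:3]1`. C2 carries a methyl group. C6 carries a methoxymethyl group. C3 is a methylene end, doubly bonded to C6. From C6 the chain runs on to N8, then N4, then C2. N8 bears the formal minus charge and N4 the formal plus charge.

The step drawn here, read from left to right, is a 1,5-electrocyclisation of an N-vinyl nitrile imine.

I list the changes. C2-C3 forms. The product has a ring of five atoms. No bond breaks as drawn. C6-C3 drops to a single bond. N8-C6 rises to a double bond. C2-N4 drops to a double bond. That is the whole drawn change, and now I have questions. How long is the new bond at the saddle point? How far has it come? What has happened to the bonds around it? Does charge pass between the two carbon ends? How high is the climb, and where does the step end?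

I fix one convention for what comes next: the charges are IAO charges and the bond orders are of Wiberg's kind, in the IAO basis, at B3LYP-D3(BJ)/def2-SVP.

Now the saddle point itself. The calculation locates it with a single imaginary frequency of 454i cm-1. I take the new bond. The optimised structure has C2-C3 at 2.41 Å at the transition state, set against C2-C3 at 1.50 Å at the product end of the path. Its strength there is my next check, and I read a bond order of 0.33 for C2-C3 at the transition state. Then the progress: C2-C3 has covered 26% of the way to its product bond order. This is an early transition state.

I turn to the neighbouring bonds. At this point the chain shows a bond order of 1.52 for C6-C3 at the transition state, a bond order of 1.34 for N8-C6 and a bond order of 2.07 for C2-N4. The path runs in one stage.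

Next, the charges. I compare each carbon end with itself. C3 carries -0.39 e on C3 at the reactant end of the path and -0.39 e on C3 at the transition state. C2 carries 0.01 e on C2 at the reactant end of the path and 0.08 e on C2 at the transition state.

That leaves the energy. Energies are given in electronic energy at ωB97M-V/def2-TZVP//B3LYP-D3(BJ)/def2-SVP in the gas phase, unless something else is named, and a barrier is counted from the reactant at its lowest located minimum. The climb comes out as a barrier of 14.2 kcal/mol in electronic energy above the reactant at its lowest located minimum at ωB97M-V/def2-TZVP//B3LYP-D3(BJ)/def2-SVP in the gas phase. The step ends with a reaction energy of -50.7 kcal/mol in electronic energy between the separate, relaxed molecules of the two sides at ωB97M-V/def2-TZVP//B3LYP-D3(BJ)/def2-SVP in the gas phase.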